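I start where the forecaster started. The forecaster thought of a ring expansion on seeing `O=C1C[N:7](O)[CH:6]1[N:8]=[C:3]=O` beside `O=C1C[N:7](O)[C:3](=O)[N:8]=[CH:6]1`. Let me read the drawing myself. The reactant is a ring of four atoms. It holds a ketone carbon, a methylene, N7 with its hydroxyl group, and C6. C6 carries the isocyanate group through N8, and C3 is the middle carbon of that group. The product is a ring of six atoms. N7-C3 forms. N7-C6 breaks. C3-N8 drops to a single bond. C6-N8 rises to a double bond. The ketone and the hydroxyl group stay as they are.

Now the reasoning behind the guesses. The forecaster reasoned that N7 would swing over to C3 while its old bond to C6 stretched. It thought the hydroxyl group should make N7 somewhat less nucleophilic than a plain amine. The forecaster judged the isocyanate carbon an open electrophile, so it expected the bond-forming part to be easy. The forecaster expected the cleavage at C6 to be the harder part, because C6 would have to become planar and doubly bonded to N8 in the same motion. The forecaster pictured N7 partly bonded to both carbons on the way. A shift of this kind should cost a moderate but real barrier, the forecaster argued. It reasoned that the new bond would still be long at the top and that the old bond would already be considerably stretched. The two should be roughly balanced, so the forecaster expected a transition state near the middle of the path.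

I move on to the calculation. I take geometry before energy. The reacting atoms N7, C3, N8 and C6 form a ring of four atoms at the saddle point, and the path runs in one stage. I look at the new bond. The optimised saddle point has N7-C3 measuring 1.58 Å at the transition state. The forecast of 1.85 Å for N7-C3 came out 0.27 Å too long. For reference, the same bond ends as N7-C3 measuring 1.36 Å at the product end of the path.

Next the old bond. It starts as N7-C6 measuring 1.48 Å at the reactant end of the path. At the top I find N7-C6 measuring 1.88 Å at the transition state. On that distance, the forecast of 1.95 Å for N7-C6 came out 0.07 Å too long, which counts as a hit.

How high is the top? A convention is needed for that: unless something else is named, an energy here is an electronic energy at ωB97M-V/def2-TZVP on geometries from B3LYP-D3(BJ)/def2-SVP in the gas phase, and a barrier is counted from the minimum at the reactant end of the path. The calculation gives a 39.5 kcal/mol barrier in electronic energy above the minimum at the reactant end of the path at ωB97M-V/def2-TZVP//B3LYP-D3(BJ)/def2-SVP in the gas phase. The blind forecast of 28.0 kcal/mol for the barrier in electronic energy above the minimum at the reactant end of the path at ωB97M-V/def2-TZVP//B3LYP-D3(BJ)/def2-SVP in the gas phase came out 11.5 kcal/mol too low. The step closes with a reaction energy in electronic energy between the minima at the two ends of the path at ωB97M-V/def2-TZVP//B3LYP-D3(BJ)/def2-SVP in the gas phase that comes to -11.4 kcal/mol.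

One question is left. Where on the path does the saddle point lie? I need bond orders for that, and by bond order is meant the Wiberg bond order in the IAO basis, by charge the IAO charge, at B3LYP-D3(BJ)/def2-SVP. The computed structure shows a bond order of 0.73 for N7-C3 at the transition state and a bond order of 0.55 for N7-C6. In terms of progress, N7-C3 has covered 61% of the way to its product bond order, and N7-C6 has covered 44% of the way to its product bond order. The two forming and breaking bonds have made 52% of their change in bond order on average. As to the position, the blind forecast that the transition state would be central holds: the saddle point is central.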